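Student: With these two molecules, which way round does the ring close, and how high is each barrier?

Start with what the drawings show. The first molecule, `[CH:5]#[N+:4][NH-:1]`, is a chain of three atoms: C5 carries one hydrogen, N4 in the middle bears the formal positive charge, and N1 at the other end carries one hydrogen and the formal negative charge. The second, `C/[CH:8]=[CH:2]/[N+](=O)[O-]`, is an alkene. C2 bears the nitro group, C8 bears a methyl group, and the two groups are drawn trans across the double bond. Each end of the chain has to find one alkene carbon, so a ring of five atoms closes in the product, and there are two ways to pair the ends.

On the path called nitro-bearing carbon at nitrogen, C5-C8 forms and N1-C2 forms, giving `C[C@H:8]1[CH:5]=[N:4][NH:1][C@@H:2]1[N+](=O)[O-]`. On the path called nitro-bearing carbon at carbon, C5-C2 forms and N1-C8 forms, giving `C[C@H:8]1[NH:1][N:4]=[CH:5][C@@H:2]1[N+](=O)[O-]`. In both products the alkene bond is drawn single and the bond between C5 and N4 is drawn double.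

A forecaster who saw only the structures worked as follows. The forecaster reasoned that the filled orbital of the three-atom chain would interact chiefly with the empty orbital of the alkene. It reasoned that the nitro group should push that empty orbital toward C8, the carbon remote from it. The forecaster thought that C5 would be the nucleophilic end of the chain, and that N1 would count for less in this pairing despite its formal charge. The forecaster expected that joining C5 to C8 and N1 to C2 would pair the ends with the greatest amplitudes. The size of the groups was not expected to offset this. The forecaster judged that the nitro-bearing carbon at nitrogen path would have the lower barrier.

A word on conventions before any energy: the level is ωB97M-V/def2-TZVP//B3LYP-D3(BJ)/def2-SVP in the gas phase and the energies are given in electronic energy, unless something else is named; a barrier is counted from the separated molecules. On the two barriers, the blind forecast that the nitro-bearing carbon at nitrogen path would have the lower barrier does not hold: the barrier in electronic energy above the separated molecules at ωB97M-V/def2-TZVP//B3LYP-D3(BJ)/def2-SVP in the gas phase on the nitro-bearing carbon at nitrogen path, 4.6 kcal/mol, and that on the nitro-bearing carbon at carbon path, 3.7 kcal/mol, are about the same. Set side by side, the barrier in electronic energy above the separated molecules at ωB97M-V/def2-TZVP//B3LYP-D3(BJ)/def2-SVP in the gas phase of the nitro-bearing carbon at carbon path and that of the nitro-bearing carbon at nitrogen path lie 0.9 kcal/mol apart, which counts as about the same. As for a choice between them, the nitro-bearing carbon at carbon path and the nitro-bearing carbon at nitrogen path lie too close to name a winner.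

Now look inside the two saddle points, where the reacting atoms form a ring of five atoms. For what comes next, the charges are IAO charges and the bond orders are of Wiberg's kind, in the IAO basis, at B3LYP-D3(BJ)/def2-SVP. As to position along the way, the transition state is early in both paths. On the one path, C5-C8 stands at 32% of its change in bond order at the transition state of the nitro-bearing carbon at nitrogen path, and N1-C2 stands at 18% of its change in bond order. On the other, C5-C2 stands at 22% of its change in bond order at the transition state of the nitro-bearing carbon at carbon path, and N1-C8 stands at 28% of its change in bond order.

The charges come next. On the chain's side, the two paths are about the same in the charge on C5 and the charge on N1, all at the transition state. The alkene carbons also differ little between the paths, atom by atom. The calculation finds -0.10 e on C8 at the transition state of the nitro-bearing carbon at nitrogen path and -0.13 e on C2. The rival saddle point shows -0.14 e on C2 at the transition state of the nitro-bearing carbon at carbon path and -0.08 e on C8.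

Then the product side: the reaction energy in electronic energy between the separate, relaxed molecules of the two sides at ωB97M-V/def2-TZVP//B3LYP-D3(BJ)/def2-SVP in the gas phase on the nitro-bearing carbon at carbon path, -66.4 kcal/mol, is higher than that on the nitro-bearing carbon at nitrogen path, -70.6 kcal/mol.

You may also ask what the level of the geometries itself says about the barriers. There, the barrier in electronic energy above the separated molecules at B3LYP-D3(BJ)/def2-SVP in the gas phase on the nitro-bearing carbon at nitrogen path, 0.9 kcal/mol, and that on the nitro-bearing carbon at carbon path, 0.7 kcal/mol, are about the same.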